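How high is the barrier for this step, `c1(Nc2nc(NNC(=O)c3ccncc3)nc(n2)N[c:2]2ccc[c:5](Cl)[cH:4]2)ncccc1.[CH3:9]>>[C:5]1(=CC=C[C:2](Nc2nc(nc(NNC(c3ccncc3)=O)n2)Nc2ncccc2)[C@@H:4]1[CH3:9])Cl`, and how long is the forming bond at its transition state?

Let us take it slowly. On seeing these structures the forecaster thought that the ring would lose its aromatic character and that the new sigma bond would only partly repay that cost.

In kind, the step is an attack of a small carbon radical on a ring carbon of a six-membered aromatic ring.

As drawn, the methyl carbon C9 forms a new bond to C4, a ring carbon that carries hydrogen. C4 stands between C2, which bears the amino nitrogen, and C5, which bears chlorine. C2-C4 and C5-C4 are ring bonds of the aromatic reactant, and each is a single bond in the product as drawn.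

The forecaster expected the unpaired electron to spread onto C2 and C5. It reasoned that the nitrogen and the chlorine would both stabilise the developing radical, the chlorine only to a small extent. That should lower the electronic barrier slightly relative to plain benzene. The forecaster judged that the substituents beside C4 would impose only a minor penalty on a small methyl radical. It assumed that polar effects would be weak. It reasoned that joining two separate species would lose translational and rotational entropy, and that this loss would add a further cost on top of the electronic barrier.

For the geometry, the forecaster reasoned that a moderately exothermic step should have an early to middling transition state. It pictured the methyl carbon well away from the ring there, with a long forming bond.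

Now for the numbers, and one convention for reading them: gas-phase free energy (1 atm, 298 K, low modes after Grimme) is meant, counted from the separate molecules. Energies and structures were computed with a neural network potential named OrbMol v2.

The climb comes out as a barrier of 16.9 kcal/mol. The blind guess of 17.0 kcal/mol for the barrier ended up 0.1 kcal/mol too high. The path was followed from a single starting conformer.

Between the two sides of the step stands a -6.4 kcal/mol reaction energy, between the isolated, relaxed molecules of both sides. At this level, the guess that the new sigma bond would only partly repay the lost aromaticity did not hold for the overall step, which is downhill.

Let us turn to the geometry. Take the two ring bonds beside C4: the computation gives C2-C4 measuring 1.39 Å at the path's start and C5-C4 at 1.38 Å at the path's start. Next stand C2-C4 at 1.42 Å at the saddle point and C5-C4 at 1.41 Å in the transition state. The third picture holds C2-C4 at 1.51 Å at the product end of the path, C5-C4 at 1.50 Å in the path's last minimum and C4-C9 at 1.54 Å at the end of the path.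

Now the new bond at the transition state, where the computed structure has C4-C9 measuring 2.19 Å at the saddle. The forecast of 2.30 Å for C4-C9 came out 0.11 Å too long. The potential approximates ωB97M-V with def2-TZVPD. The energy of the separated reactants was raised by four tenths of a kcal/mol, to agree with DFT on related steps.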